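`CC(=O)OCC[C:6](=[O:1])[CH2:2][SiH3:4]>>CC(=O)OCC[C:6]([O:1][SiH3:4])=[CH2:2]`

`CCOC(=O)C[C:6](=[O:1])[CH2:2][SiH3:4]>>CCOC(=O)C[C:6]([O:1][SiH3:4])=[CH2:2]`

Read from left to right, both reactions drawn here are of one class: each is a 1,3-shift of a silyl group from carbon to oxygen.

What stays the same in the acetoxymethyl member and the ethoxycarbonyl member is the reacting core: a ketone with carbonyl carbon C6 and carbonyl oxygen O1, where the neighbouring methylene carbon C2 carries the silyl group through Si4. In both members one bond forms, Si4-O1, and one breaks, Si4-C2. C6-O1 drops to a single bond, and C2-C6 rises to a double bond. The silyl group ends on oxygen, and C2 ends as the methylene end of a carbon-carbon double bond.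

On its other side, C6 is bonded to an unlabelled methylene carbon that has no bond made or broken in the drawing. The one group that is changed hangs on this carbon. In the acetoxymethyl member it is an acetoxymethyl group, a further methylene whose oxygen carries an acetyl group. In the ethoxycarbonyl member it is an ethoxycarbonyl group, an ethyl ester attached through its carbonyl carbon. In both, the changed group stands one carbon away from C6. Each product is a silyl enol ether that carries its ester-containing chain on C6.

The zero of both barriers is the reactant at its lowest located minimum; which barrier is the lower is said only for gaps over 1.0 kcal/mol; the kind of energy and the level stay the same throughout: electronic energy, at B3LYP-D3(BJ)/def2-SVP; the energies in both media rest on the geometries optimised in the gas phase.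

The barriers in the gas phase are 31.4 kcal/mol for the acetoxymethyl member and 33.0 kcal/mol for the ethoxycarbonyl member; the gap is 1.6 kcal/mol, and the lower barrier is the acetoxymethyl member's.

For the acetoxymethyl member the barrier in a conductor-like polarizable continuum model of toluene is 31.5 kcal/mol, for the ethoxycarbonyl member it is 33.1 kcal/mol: the two lie 1.6 kcal/mol apart, and the acetoxymethyl member has the lower barrier.

The barriers move by +0.1 kcal/mol for the acetoxymethyl member and by +0.1 kcal/mol for the ethoxycarbonyl member between the gas phase and the conductor-like model of toluene; the gap, the ethoxycarbonyl member's barrier less the acetoxymethyl member's, stays at +1.6 kcal/mol: unchanged to the tenth.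

With 150 pairs of 150 reactions of this class counted, a single barrier moves by a median of 0.4 kcal/mol, the gap of a pair by a median of 0.3 kcal/mol, signs left aside; eight of ten gaps stay within 0.6 kcal/mol; where the gap is called in the gas phase, in 98 pairs, the order holds in the conductor-like model of toluene in 92, turns in none and is too close to call in 6; the class's count takes in this pair too.

When a further pair of the class is taken up, the gap in the gas phase stands for the gap in the conductor-like model of toluene, give or take 0.6 kcal/mol in eight cases of ten; the barriers themselves move somewhat further: 0.4 kcal/mol in the median against 0.3 kcal/mol, less than twice as far; these numbers leave aside how near the continuum model comes to the truth.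

With 0.0 kcal/mol, the move of this pair's gap lies within the allowance of 0.6 kcal/mol; and the order stands: the lower barrier is the acetoxymethyl member's in the gas phase and in the conductor-like model of toluene.

How often such an estimate holds was counted on some computed cases of the class; for further cases it may hold less often.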